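`CC[C:7](=[O:8])/[C:5](c1cccnc1)=[C:6](/C)[O:1][SiH3:3]`

O8-Si3 to be made, O1-Si3 to be broken: these are the bonds that the reaction `CC[C:7](=[O:8])/[C:5](c1cccnc1)=[C:6](/C)[O:1][SiH3:3]>>CC/[C:7]([O:8][SiH3:3])=[C:5](\c1cccnc1)[C:6](C)=[O:1]` asks for. The step drawn here, read from left to right, is a 1,5-shift of a silyl group between the two oxygens of a silyl enol ether of a 1,3-dicarbonyl compound.

What does the reactant hold at these atoms? Si3 is bonded to O1 and carries three hydrogens besides. O1 is singly bonded to C6, which also bears a methyl group and stands in a double bond to C5. C5 bears a pyridine ring, a six-membered ring joined through a carbon two bonds from the ring nitrogen. C5 is also singly bonded to C7, the carbon of a ketone. C7 bears an ethyl group, and its oxygen, O8, is doubly bonded to it and bonded to no other atom.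

Which atoms lie between the two oxygens? The chain reads O1, C6, C5, C7, O8, five atoms in all, and Si3 is bonded at one end of it in the reactant and at the other end in the product.

What happens to the bonds of that chain? O8-Si3 forms and O1-Si3 breaks. C7-C5 rises to a double bond, and C5-C6 drops to a single bond. C6-O1 rises to a double bond, and O8-C7 drops to a single bond.

Does the pyridine ring take part? None of its atoms carries a label, and none of its bonds stands among those that change.

What is new in the product? O8 now bears the silyl group, C7 holds O8 and the ethyl group on its double bond to C5, and C6 is a ketone carbon holding O1 and the methyl group.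

On geometries from B3LYP-D3(BJ)/def2-SVP throughout: electronic energies in the gas phase, with barriers from the reactant at its lowest located minimum. -0.6 kcal/mol: by so much this step's barrier moves from M06-2X/def2-TZVP, 5.5 kcal/mol, to ωB97M-V/def2-TZVP, 4.9 kcal/mol. The class's own record, 49 steps computed alike: a median move of -1.4 kcal/mol, eight of ten from -1.9 kcal/mol to -0.8 kcal/mol: this step lies over the upper end of that span. In eight of ten or more of these steps the class's median, added to the barrier at M06-2X/def2-TZVP, gave the barrier at ωB97M-V/def2-TZVP to within 0.6 kcal/mol: on a next step of the class computed alike allow for that much. Held against this step: the sum, 4.1 kcal/mol, lies 0.8 kcal/mol from the barrier at ωB97M-V/def2-TZVP, 4.9 kcal/mol: outside the allowance.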